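Question: for the addition of `Fc1ccc([C:2]#[N+:9][O-:1])cc1` to `C/[CH:3]=[CH:4]/Br`, describe from the structures which bonds change, and then follow the computed path to say where the transition state lies and what its barrier is.

Start with what the drawings show. In the first partner three reacting atoms stand in a row: C2, N9 and O1. C2 carries the para-fluorophenyl ring and is drawn with a triple bond to N9; N9 has a formal positive charge and O1 a formal negative charge. In the second partner C3 and C4 are joined by a double bond. C3 carries the methyl group and C4 carries the bromine atom, and the two groups are drawn trans across the double bond. The product is `C[C@@H:3]1[O:1][N:9]=[C:2](c2ccc(F)cc2)[C@H:4]1Br`, a ring of five atoms made of O1, N9, C2, C4 and C3.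

Comparing the two sides gives the list of changes. C2-C4 forms and O1-C3 forms, so the carbon end of the first partner goes to the carbon with bromine, and the oxygen end goes to the carbon with the methyl group. C2-N9 drops to a double bond. C4-C3 drops to a single bond. The fluorophenyl ring, the methyl group and the bromine atom stay where they are, each on its own carbon. The reacting atoms form a ring of five atoms at the transition state.

Three things are open. How are the two new contacts spaced where the bond changes start? Where on the path does the top lie, and what do C2-C4 and O1-C3 look like there? How high is the top?

Two conventions come before any number: bond orders are Wiberg bond orders in the IAO basis, and the level is B3LYP-D3(BJ)/def2-SVP in the gas phase and the energies are given in electronic energy, unless something else is named; a barrier is counted from the complex of the two partners.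

Look now at the reactant end of the path, at the two gaps between the partners. In the calculation, at 2% of the stretch of the path in which the bonds change the electronic energy at B3LYP-D3(BJ)/def2-SVP in the gas phase is 9.9 kcal/mol above the complex of the two partners, with C2-C4 at 2.56 Å (bond order 0.06), O1-C3 at 2.55 Å (0.05).

The next thing to look at is the top of the profile, again through the two lengths and the two bond orders. There, at 33% of that stretch the energy is 16.8 kcal/mol, with C2-C4 at 2.21 Å (bond order 0.31), O1-C3 at 2.29 Å (0.23). As for its place among the bond changes, judged by how far the bond changes have come, the transition state is early. On the course of the reaction as a whole, the path has a single stage.

Where does each new bond reach its midpoint? The computed bond orders along the path show that C2-C4 is half changed at 46% of the stretch of the path in which the bonds change, and that O1-C3 is half changed at 54% of that stretch.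

Last comes the height. The top of the path amounts to a 16.8 kcal/mol barrier in electronic energy above the complex of the two partners at B3LYP-D3(BJ)/def2-SVP in the gas phase. A single-point energy on the same geometries gives a 19.6 kcal/mol barrier in electronic energy above the complex of the two partners at ωB97M-V/def2-TZVP//B3LYP-D3(BJ)/def2-SVP in the gas phase.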